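I start from the drawing: `FC(F)(F)c1cc(Oc2ccc(C(=O)NC[C@H]3CCCC[N:6]3CCC[CH2:3][Br:1])cc2)cc(c1)C(F)(F)F>>C1C[N+:6]2(CCCC[C@@H]2CNC(=O)c2ccc(cc2)Oc2cc(cc(c2)C(F)(F)F)C(F)(F)F)[CH2:3]C1.[Br-:1]`. The forecaster thought of charge at the first look: a neutral amine and a neutral alkyl bromide should give a cation and an anion. The reaction is a cyclisation in which an amine expels bromide from its own chain.

I commit to the bonds. N6-C3 forms. C3-Br1 breaks. The rest I read off the drawing. A chain of four carbons runs from N6 to C3, and C3 carries Br1. The ring carbon next to N6 bears a side arm with an amide group, and the amide nitrogen carries a hydrogen.

Now the height. The forecaster reasoned that separating charge would make the step much more difficult in the gas phase. Several things should pull the other way. The tether should hold the nitrogen lone pair near C3. A tertiary amine should be a good nucleophile, and bromide should be a good leaving group. The forecaster thought the amide hydrogen could reach the departing bromide and stabilize its growing negative charge. The polarizable aryl system might offer some further help. Against that, the short tether should resist a collinear approach, and the substituted ring carbon next to the nitrogen should hinder the attack. The forecaster weighed these effects and settled on one figure for the barrier.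

Then the lengths. The forecaster expected strong ionization at the saddle point, with the carbon-bromine bond stretched beyond its normal length. It expected the forming nitrogen-carbon bond to remain longer than its final value.

I turn to the calculation. The origin of both energies and geometries is OrbMol v2, which is a neural network potential. For the energies, barriers count from the path's first minimum, in gas-phase electronic energy. The computation finds a 24.5 kcal/mol barrier. The blind guess of 23.0 kcal/mol for the barrier came out 1.5 kcal/mol too low. The ring closure carries a -7.4 kcal/mol reaction energy, between the two end minima, with the products still together as an ion pair. A single starting conformer stands behind the barrier.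

Next, the breaking bond. The Wiberg bond orders were computed with GFN2-xTB. The optimised reactant has C3-Br1 of length 1.96 Å in the path's first minimum. The saddle point shows a C3-Br1 distance of 2.44 Å at the saddle point. The forecast of 2.55 Å for C3-Br1 lay 0.11 Å too long. In that same structure I read a C3-Br1 bond order of 0.58.

Now the forming bond. The product has N6-C3 of length 1.51 Å in the path's last minimum. The saddle point carries an N6-C3 bond order of 0.29 at the transition state. Its geometry gives N6-C3 measuring 2.10 Å at the transition state. The guess of 2.05 Å for N6-C3 turned out 0.05 Å too short. The potential aims to copy ωB97M-V in def2-TZVPD.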